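`CO[C:1]1=[CH:5][CH:6]=[CH:8][C@@H:4]1[SiH3:2]>>CO[C@@:1]1([SiH3:2])[CH:5]=[CH:6][CH:8]=[CH:4]1`

`CC(C)C[C:1]1=[CH:5][CH:6]=[CH:8][C@@H:4]1[SiH3:2]>>CC(C)C[C@@:1]1([SiH3:2])[CH:5]=[CH:6][CH:8]=[CH:4]1`

The two reactions drawn here belong to one class: read from left to right, each is a [1,5]-sigmatropic shift of a silyl group around a cyclopentadiene ring.

What stays the same in both reactions is the ring and the silyl group on it. Each starting molecule is a cyclopentadiene: a five-membered carbon ring with two double bonds and one saturated ring carbon, which carries a silyl group, a silicon with three hydrogens. Going round the ring, the atoms are C1, C5, C6, C8 and C4, and C4 closes back onto C1. The double bonds are C1-C5 and C6-C8, and C4 is the saturated carbon, with one hydrogen and the silicon Si2. C1 and C4 are ring neighbours.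

In both the methoxy member and the isobutyl member, the Si2-C1 bond forms and the Si2-C4 bond breaks. C1-C5 drops to a single bond and C5-C6 rises to a double bond; C6-C8 drops to a single bond and C4-C8 rises to a double bond.

The one group that is changed sits on C1, an atom that gains a bond. The methoxy member has a methoxy group there, held through its oxygen; the isobutyl member has an isobutyl group, held through its methylene carbon.

Each product is again a cyclopentadiene, with its double bonds at C5-C6 and C4-C8. Its saturated carbon is C1, which carries the silyl group and the methoxy or isobutyl group, and C4 keeps its one hydrogen.

At 1.0 kcal/mol or less a gap counts as too close to call; both media use one set of geometries, optimised in the gas phase; the barriers are given in electronic energy, all of them at B3LYP-D3(BJ)/def2-SVP; the two barriers have the same kind of zero: the reactant at its lowest located minimum.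

For the methoxy member the barrier in the gas phase is 20.9 kcal/mol, for the isobutyl member it is 15.3 kcal/mol: the two lie 5.6 kcal/mol apart, and the isobutyl member has the lower barrier.

In a conductor-like polarizable continuum model of acetonitrile the barrier is 20.9 kcal/mol for the methoxy member and 15.3 kcal/mol for the isobutyl member; between the two lies a gap of 5.6 kcal/mol, the isobutyl member being the lower.

Set against the gas phase, the conductor-like model of acetonitrile moves the methoxy member's barrier by 0.0 kcal/mol and the isobutyl member's by 0.0 kcal/mol; the gap, the isobutyl member's barrier less the methoxy member's, stays at -5.6 kcal/mol: unchanged to the tenth.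

For the 132 pairs counted in this class, which 107 reactions make up, a barrier's move has a median size of 0.1 kcal/mol, a gap's move one of 0.2 kcal/mol, and eight of ten gaps move by no more than 0.5 kcal/mol; of the 98 pairs whose gap is called in the gas phase, the order in the conductor-like model of acetonitrile is the same in 95, the reverse in none and too close to call in 3; this pair is among those counted.

Where a further pair of the class comes in, the gap in the conductor-like model of acetonitrile is usually found within 0.5 kcal/mol of the gap in the gas phase; a barrier's own median move, 0.1 kcal/mol, does not exceed a gap's 0.2 kcal/mol; what is counted is what the change of medium does to a pair's gap, not the error of the continuum model.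

Here the gap moves by 0.0 kcal/mol, which is within the allowance of 0.5 kcal/mol; and the order stands: the lower barrier is the isobutyl member's in the gas phase and in the conductor-like model of acetonitrile.

How often such an estimate holds was counted on some computed cases of the class; for further cases it may hold less often.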